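Let us start with what hangs on each atom. On the left of the board stands `CC(=O)/[CH:7]=[N+:9](\C)[CH2-:3]`. C7 bears a carbonyl group and a hydrogen, and it is double-bonded to N9. N9 carries a methyl group and the formal positive charge. C3 is a methylene end with the formal negative charge, attached to N9. The partner is `C1CC1[CH:4]=[CH2:6]`: C4 carries the cyclopropyl group, and C6 is the bare methylene end of the double bond. Written out in full, the step is `CC(=O)/[CH:7]=[N+:9](\C)[CH2-:3].C1CC1[CH:4]=[CH2:6]>>CC(=O)[C@@H:7]1[N:9](C)[CH2:3][CH2:6][C@H:4]1C1CC1`.

The step drawn here, read from left to right, is a 1,3-dipolar cycloaddition of an azomethine ylide to an alkene.

Reading the labels across the arrow, we see two bonds form, C7-C4 and C3-C6. C4-C6 and C7-N9 each drop to a single bond. The product, `CC(=O)[C@H:7]1[C@H:4](C2CC2)[CH2:6][CH2:3][N:9]1C`, holds a five-membered ring with one nitrogen in it, and the three-membered ring of the cyclopropyl group is still drawn intact. In the new ring, C7 keeps its carbonyl group, C4 its cyclopropyl group and N9 its methyl group, and the configuration at C7 and at C4 is drawn in full. The calculation follows the exo transition state, s-cis at the carbonyl group on C7.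

We need some conventions on the board. For the numbers to come, unless the sentence names something else, read every energy as electronic energy at B3LYP-D3(BJ)/def2-SVP in the gas phase and every barrier as measured from the complex of the two partners. Likewise, by bond order is meant the Wiberg bond order in the IAO basis, by charge the IAO charge. We walk the path from the reactant end, and the path has a single stage.

Take the two pairs of atoms that must meet, C7 with C4 and C3 with C6. Where do these atoms stand partway up the climb, and at what energy? 26% of the way along the stretch of the path in which the bonds change, the electronic energy at B3LYP-D3(BJ)/def2-SVP in the gas phase lies 6.0 kcal/mol above the complex of the two partners; C7-C4 measures 2.67 Å (bond order 0.16), C3-C6 measures 2.31 Å (0.26).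

We keep C7, C4, C3 and C6 in view. Where does the transition state lie? The transition state lies at 33% of the stretch of the path in which the bonds change. How high is that saddle point? The calculation finds a 6.5 kcal/mol barrier at B3LYP-D3(BJ)/def2-SVP in the gas phase, in electronic energy, above the complex of the two partners, and beside it stands a 9.5 kcal/mol barrier at ωB97M-V/def2-TZVP//B3LYP-D3(BJ)/def2-SVP in the gas phase, in electronic energy, above the complex of the two partners. Does the transition state count as early or late? Early or late is judged here by the bond orders: on average the two forming bonds have come 28% of their way at the transition state (early under 40%, late over 60%), which makes it early; the place on the way, in per cent of the stretch, is a second measure.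

Which lengths do C7-C4 and C3-C6 reach on the other side of the saddle point? 98% of the way along the stretch of the path in which the bonds change, the electronic energy at B3LYP-D3(BJ)/def2-SVP in the gas phase lies 30.3 kcal/mol below the complex of the two partners; C7-C4 measures 1.74 Å (bond order 0.86), C3-C6 measures 1.55 Å (0.98). From the point at 98% of that stretch the energy has 12.9 kcal/mol yet to fall to the minimum at the product end of the path. For the step as drawn, the calculation has a -43.2 kcal/mol reaction energy at B3LYP-D3(BJ)/def2-SVP in the gas phase, in electronic energy, between the minima at the two ends of the path. B3LYP-D3(BJ)/def2-SVP puts this step's reaction energy too high: on the same geometries ωB97M-V/def2-TZVP gives -52.3 kcal/mol.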